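What sits at the reacting atoms can be read from the drawing: `[CH3:1][OH:4].C/[N:6]=[CH:9]/CCc1ccccc1>>[CH2:1]=[O:4].C[NH:6][CH2:9]CCc1ccccc1`.

The step drawn here, read from left to right, is an uncatalysed transfer of two hydrogens from an alcohol to an imine.

What is each molecule? The alcohol `[CH3:1][OH:4]` is methanol. Its carbon C1 carries three hydrogens, one of them named H1, and the oxygen O4. Beside C1, O4 carries a single hydrogen, H4. The imine `C/[N:6]=[CH:9]/CCc1ccccc1` has a double bond between N6 and C9. N6 carries a methyl group. C9 carries one hydrogen and a chain of two methylene groups that ends in a phenyl ring of six carbons.

Which hydrogens take part? Both come from methanol, one from each of its two heavy atoms. The hydrogen on carbon is bound to carbon again: H1 stands on C1 on the left of the arrow and on C9 on the right. The hydrogen on oxygen is bound to nitrogen: H4 stands on O4 on the left and on N6 on the right.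

Which bonds change? Two bonds break and two form, and two further bonds change their order. In the methanol, H1-C1 breaks, O4-H4 breaks, and C1-O4 rises to a double bond. In the imine, H1-C9 forms, H4-N6 forms, and C9-N6 drops to a single bond.

Which parts stay as drawn? The methyl group on N6, the two methylene groups of the chain, the phenyl ring and the two remaining hydrogens on C1 appear unchanged on both sides of the arrow.

What is new on the right? The new bonds give formaldehyde, `C=O`, and the secondary amine `C[NH:6][CH2:9]CCc1ccccc1`, in which N6 bears a hydrogen and C9 bears two.

In this class two molecules meet at the saddle point; level, geometries and harmonic frequencies: B3LYP-D3(BJ)/def2-SVP; ideal gases, 298.15 K, 1 atm each; barriers count from the separated molecules. Added here are the changes in zero-point energy and thermal enthalpy and the entropy term, which is minus the temperature times the change in entropy. 18.4 kcal/mol in electronic energy, 29.4 kcal/mol in free energy: a correction of +11.0 kcal/mol. The entropy term alone comes to +13.3 kcal/mol: at the saddle point two molecules move as one unit, and free motion has turned into vibration. Over 76 counted reactions of the class: a median of +10.6 kcal/mol, +10.0 kcal/mol to +12.3 kcal/mol for four in five; here it lies inside that range. A margin of 1.7 kcal/mol around the electronic barrier plus 10.6 kcal/mol took in at least four in five of these reactions: keep it for a further reaction. Here: 29.0 kcal/mol by the sum, 29.4 kcal/mol by the calculation: 0.4 kcal/mol apart, inside the margin. With the geometries unchanged, a better level, ωB97M-V/def2-TZVP, gives this step an electronic barrier of 28.8 kcal/mol.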